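Bonds to make, bonds to break: all of them can be read off `O=[C:2]=[CH2:6].c1csc([C:5]#[CH:9])c1>>O=[C:2]1[CH2:6][CH:9]=[C:5]1c1cccs1`. As drawn, from left to right, this step is a [2+2] cycloaddition of a ketene with an alkyne to a cyclobutenone. Two bonds form, C6-C9 and C2-C5. Two further bonds change their order: C6-C2 drops to a single bond, and C5-C9, drawn as a triple bond on the left, stands as a double bond on the right. The ketene `[CH2:6]=[C:2]=O` is a chain of three heavy atoms. C2 is the middle atom, with a double bond to oxygen on one side and a double bond to C6 on the other, and it bears no hydrogen. C6 is a methylene end with two hydrogens. The alkyne `[CH:9]#[C:5]c1cccs1` has two unlike ends. C5 carries a thiophene ring, joined through the ring carbon next to sulfur, and C9 carries a single hydrogen. That thiophene ring is a five-membered ring of four carbons and one sulfur, and none of its bonds changes in this step. The drawing pairs the atoms in one way: the middle carbon of the ketene, C2, bonds to the alkyne carbon that bears the thiophene ring, C5, and the methylene end C6 bonds to the alkyne carbon that bears hydrogen, C9. New in `O=[C:2]1[CH2:6][CH:9]=[C:5]1c1cccs1` is a four-membered ring of C2, C6, C9 and C5. C2 is now a ring ketone carbon that keeps its oxygen, C6 a ring methylene, and the C5-C9 double bond lies in the ring, with hydrogen on C9 and the thiophene ring on C5. On geometries from B3LYP-D3(BJ)/def2-SVP throughout: electronic energies in the gas phase, with barriers from the separated molecules. At B3LYP-D3(BJ)/def2-SVP this step's barrier is 25.6 kcal/mol, at ωB97M-V/def2-TZVP 31.6 kcal/mol: a move by +6.0 kcal/mol. Among the 70 steps of its class computed alike the median move is +6.7 kcal/mol; between +5.8 kcal/mol and +8.1 kcal/mol lie eight of ten: this step lies inside that span. The barrier at B3LYP-D3(BJ)/def2-SVP with the class's median added came within 1.4 kcal/mol of the barrier at ωB97M-V/def2-TZVP in eight of ten or more of these steps: allow for as much on a next step of the class. This step's own sum, 32.3 kcal/mol, misses its barrier at ωB97M-V/def2-TZVP by 0.7 kcal/mol: within the allowance; taken as it is, the barrier at B3LYP-D3(BJ)/def2-SVP misses that at ωB97M-V/def2-TZVP by 6.0 kcal/mol; this step is itself among the 70 steps counted.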